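How far along its path does the saddle point of this step lie, and does that go with the other steps of its kind?

Begin at the reactant end of the path, before any bond has started to change. The molecule there is `CC(=O)Oc1ccc(/[C:1](=[N:5]\C)[N:3]=[N+:4]=[N-:8])cc1`. Read it from the left. An acetate ester group is joined through its single-bonded oxygen to a benzene ring, and the ring position opposite that oxygen carries C1. C1 has three neighbours: the benzene ring, N5 through a drawn double bond, and N3 through a drawn single bond. N5 carries a methyl group. N3 starts the azide group, an open chain of three nitrogens, N3, N4 and N8. As drawn, N4 has the formal positive charge and the end atom N8 the formal negative charge.

Now go to the other end of the path, which is `CC(=O)Oc1ccc(-[c:1]2[n:5](C)[n:8][n:4][n:3]2)cc1`. As drawn, from left to right, this step is an azide-tetrazole ring closure.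

Compare the two drawings atom by atom. In the reactant, N5 and N8 are not bonded to each other. They are the two ends of an open chain that runs N5, C1, N3, N4, N8. In the product, the new bond N5-N8 closes that chain. The product holds a five-membered ring of one carbon and four nitrogens, and the formal charges of the azide group are gone from the drawing.

That new bond is the one bond that forms, and the step has no bond marked as breaking. The others change in order. C1-N3 gains double-bond character. N5-C1 goes down in bond order, N3-N4 drops to a single bond in the product's Kekulé form, and N4-N8, though still double in that form, goes down in computed bond order.

Next, look at what the reacting atoms carry. C1 keeps the benzene ring with its acetate ester group, and in the product that ring stands on the ring carbon as a substituent. N5 keeps its methyl group, so one of the two atoms of the new bond carries a substituent. N8 carries none, and neither do N3 and N4. In the product, the methyl-bearing nitrogen and the aryl-bearing carbon are neighbours in the ring.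

Energies are electronic, at B3LYP-D3(BJ)/def2-SVP in the gas phase, counted from the minimum at the reactant end of the path; how far a bond has come means the share made of its change in Wiberg bond order between the path's two ends. The step has a barrier of 12.9 kcal/mol and a reaction energy of -18.2 kcal/mol. The saddle point has N5-N8 at 2.20 Å (bond order 0.32). The forming bond has come 23% of its way at the saddle point; the 382 steps of its class computed alike show a median of 36%, eight of ten between 23% and 39%: this step lies at the lower edge of that span, within a point of its end. Of these steps the half with a reaction energy of +0.9 kcal/mol or under has its saddle points at a median of 25%, the other half at 38%: in this class the bonds have come less far at the saddle points of the steps with the lower reaction energies; this step is of the half with the lower reaction energies. Its class beside two others computed alike, in the order of their median reaction energies; each gives that median and the median of how far the bonds have come at the saddle points: a 1,3-dipolar cycloaddition of an azide to an alkyne, 145 steps: -66.6 kcal/mol, 22%; a [3,3]-sigmatropic rearrangement of an allylic cyanate or thiocyanate to an isocyanate or isothiocyanate, 162 steps: -29.8 kcal/mol, 38%; this step's class, 382 steps: +0.9 kcal/mol, 36%. In this step's class the bonds have come within 13 points of the class's median in eight of ten or more of the steps: so much to allow for on a next step of the class; less far the lower that next step's reaction energy. At the more reliable ωB97M-V/def2-TZVP the median reaction energy for this step's class would be about -5 kcal/mol in place of +0.9 kcal/mol, so over half of the steps counted for it are downhill, not uphill.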